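Exam question: for the reaction `COC(=O)[C:4](C(=O)OC)=[N+:1]=[N-:6].c1coc([C:2]#[CH:7])n1>>COC(=O)[C:4]1(C(=O)OC)[N:1]=[N:6][CH:7]=[C:2]1c1ncco1`, where does the transition state lie on the path, how high is the barrier, and what is the reaction energy?

The answer starts at the reactant end of the path, with the two molecules as drawn: `COC(=O)[C:4](C(=O)OC)=[N+:1]=[N-:6]` and `c1coc([C:2]#[CH:7])n1`. In the diazo compound, C4 carries two ester groups and a double bond to N1, and N1 is joined to the terminal N6; N1 bears the formal positive charge and N6 the negative one. In the alkyne, C2 carries a five-membered ring with one oxygen and one nitrogen, and a triple bond joins C2 to C7, which holds the terminal hydrogen.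

As drawn, from left to right, this step is a 1,3-dipolar cycloaddition of a diazo compound to an alkyne.

The product as drawn, `COC(=O)[C:4]1(C(=O)OC)[N:1]=[N:6][CH:7]=[C:2]1c1ncco1`, has a new five-membered ring made of C4, N1, N6, C7 and C2, and it carries no formal charge. Two bonds form, C4-C2 and N6-C7. The terminal nitrogen N6 bonds to the terminal alkyne carbon C7, and C4 bonds to C2, the carbon that bears the ring. C4 then has four single bonds: to both ester carbons, to N1 and to C2. C4-N1 drops to a single bond. C2-C7, drawn triple in the alkyne, is drawn double in the new ring. N1 and N6 are drawn doubly bonded on both sides of the arrow. The ester groups stay on C4, and C7 keeps its hydrogen.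

Here the level is B3LYP-D3(BJ)/def2-SVP in the gas phase, energies are told in electronic energy and a barrier is measured from the complex of the two partners, save where something else is named. Bond orders are Wiberg bond orders in the IAO basis.

Where does the transition state lie? 36% of the stretch of the path in which the bonds change lies before the transition state. The atoms to look at there are C4 and C2, and N6 and C7: the point at 36% of the stretch of the path in which the bonds change has an electronic energy at B3LYP-D3(BJ)/def2-SVP in the gas phase of 25.2 kcal/mol above the complex of the two partners, with 2.31 Å for C4-C2 (bond order 0.27), 2.03 Å for N6-C7 (0.41).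

How high is the barrier? The climb comes out as a 25.2 kcal/mol barrier at B3LYP-D3(BJ)/def2-SVP in the gas phase, in electronic energy, above the complex of the two partners. Beside it stands a 28.4 kcal/mol barrier at ωB97M-V/def2-TZVP//B3LYP-D3(BJ)/def2-SVP in the gas phase, in electronic energy, above the complex of the two partners.

How early or late is this transition state? At the transition state the two forming bonds stand, on average, at 31% of their change in bond order; under 40% counts as early and over 60% as late, so it is early; the per cent of the stretch measures something else, the place on the way. In the calculation, the path has a single stage.

Then, for C4-C2 and N6-C7, the point at 98% of the stretch of the path in which the bonds change has an electronic energy at B3LYP-D3(BJ)/def2-SVP in the gas phase of 19.6 kcal/mol below the complex of the two partners, with 1.55 Å for C4-C2 (bond order 0.93), 1.44 Å for N6-C7 (1.09).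

At 98% of that stretch the path is not yet at its end: the energy there lies 13.5 kcal/mol above the minimum at the product end of the path. The calculation gives a -33.1 kcal/mol reaction energy at B3LYP-D3(BJ)/def2-SVP in the gas phase, in electronic energy, between the minima at the two ends of the path.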